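What happens at the reacting atoms of `c1ccc([C:4]#[N+:9][CH2-:8])cc1.COC[C:6]#[N:2]>>COC[C:6]1=[N:2][CH2:8][N:9]=[C:4]1c1ccccc1`, and how high is the barrier of this step?

A phenyl ring sits on C4 of the ylide, and a methoxymethyl group sits on C6 of the nitrile. As drawn, from left to right, this step is a 1,3-dipolar cycloaddition of a nitrile ylide to a cyano group.

In the ylide, C4 is triply bonded to N9, which carries the formal positive charge, and N9 is joined to C8, a methylene carbon with the formal negative charge. The reacting ends of this three-atom chain are C4 and C8. In the nitrile, C6 is triply bonded to N2, and N2 bears no further group. Two bonds form: C4-C6 joins the two carbons that carry the substituents, and C8-N2 joins the methylene carbon to the cyano nitrogen. What is new in the product is a five-membered ring with no formal charges: C4 bears the phenyl ring and a double bond to N9, C6 bears the methoxymethyl group and a double bond to N2, and C8 bears two hydrogens between N2 and N9.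

Counted from the separated molecules: electronic energies, gas phase, geometries from B3LYP-D3(BJ)/def2-SVP throughout. Between B3LYP-D3(BJ)/def2-SVP and ωB97M-V/def2-TZVP this step's barrier moves by +2.9 kcal/mol: from 2.1 kcal/mol to 5.0 kcal/mol. In its class 34 steps are computed alike, median move +2.5 kcal/mol; the middle eight tenths reach from +1.9 kcal/mol to +3.0 kcal/mol: this step lies inside that span. The ωB97M-V/def2-TZVP barrier of a next step computed alike is estimated from its B3LYP-D3(BJ)/def2-SVP barrier by adding the class's median, and 0.6 kcal/mol is the allowance: it held in eight of ten or more of these steps. The bare distance between this step's two barriers is 2.9 kcal/mol; once the median is added the distance is 0.4 kcal/mol (the sum: 4.6 kcal/mol): within the allowance. This step is one of the 34 steps counted.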